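The reactant `c1cncc(/[CH:6]=[CH:7]\[CH2:9][O:5][CH:8]=[CH2:1])c1` is an allyl vinyl ether. O5 joins the methylene carbon C9 to the vinyl carbon C8, and C8 carries a double bond to the terminal methylene C1. On the other side, C9 is bonded to C7, which is doubly bonded to C6, and C6 bears a pyridine ring attached at the position next but one to its nitrogen. The chain C1, C8, O5, C9, C7, C6 holds six atoms.

The product `c1cncc([C@@H:6]([CH2:1][CH:8]=[O:5])[CH:7]=[CH2:9])c1` tells what must happen. C1-C6 forms and O5-C9 breaks. C8-O5 rises to a double bond and becomes the aldehyde group; C9-C7 rises to a double bond and becomes a terminal vinyl group. C1-C8 drops to a single bond, and so does C7-C6. C6 ends as a stereocentre that carries the pyridine ring, the vinyl group and the chain to the aldehyde. In the calculation the reacting atoms form a ring of six atoms at the transition state, of boat shape.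

Three questions are open. Where on the path does the transition state lie? How high is it? Do the new carbon-carbon bond and the carbon-oxygen bond that is lost change together, or one after the other?

Two conventions are needed to follow the path. On energies, unless something else is named, an energy here is an electronic energy at B3LYP-D3(BJ)/def2-SVP in the gas phase, and a barrier is counted from the minimum at the reactant end of the path. On bonds, bond orders are Wiberg bond orders in the IAO basis.

How do the two ends of the chain, and the ether link, stand at the start of the stretch? The calculation finds that 1% into the stretch of the path in which the bonds change, the electronic energy at B3LYP-D3(BJ)/def2-SVP in the gas phase stands at 17.2 kcal/mol above the minimum at the reactant end of the path; C1-C6 is 2.81 Å long (bond order 0.02), O5-C9 is 1.51 Å long (0.86).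

The next thing to look at is the top of the profile, and again the same two bonds: the gap across the ring and the link from oxygen to the methylene carbon. There, 41% into that stretch the energy stands at 33.3 kcal/mol; C1-C6 is 2.50 Å long (bond order 0.27), O5-C9 is 2.03 Å long (0.34).

Is this point the saddle point itself? Indeed, the transition state comes at 41% of the stretch of the path in which the bonds change.

How high is the climb, then? The path's own level gives a barrier of 33.3 kcal/mol in electronic energy above the minimum at the reactant end of the path at B3LYP-D3(BJ)/def2-SVP in the gas phase. A single-point energy on the same geometries yields a barrier of 40.3 kcal/mol in electronic energy above the minimum at the reactant end of the path at ωB97M-V/def2-TZVP//B3LYP-D3(BJ)/def2-SVP in the gas phase.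

What remains is the sequence of the two bonds that are made and lost. Where does each of them reach its midpoint? In the computed bond orders, O5-C9 is half changed at 32% of the stretch of the path in which the bonds change, whereas C1-C6 is half changed at 59% of that stretch.

As for the sequence over the whole stretch, along the path C1-C6 lags behind O5-C9.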